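The bonds to be made and broken are read off `CO[B:3](OC)[C@H:4]1[CH:5]=[CH:7][CH:9]=[C:1]1F>>CO[B:3](OC)[C@@H:5]1[CH:4]=[C:1](F)[CH:9]=[CH:7]1`: B3-C5 forms and B3-C4 breaks. As drawn, from left to right, this step is a [1,5]-sigmatropic shift of a boryl group around a cyclopentadiene ring. The reactant is a five-membered carbon ring of C4, C5, C7, C9 and C1. C4 is its one saturated ring atom: it is bonded to C5 and C1 and bears a hydrogen and the boryl group, whose boron B3 carries two methoxy groups. C5-C7 and C9-C1 are drawn as the two double bonds of the ring, linked by the single bond C7-C9. C1 bears the fluorine, and C5, C7 and C9 each bear a hydrogen. Of the two ring neighbours of C4, the one that receives boron is C5, the neighbour with a hydrogen. In the product, C5 is the saturated ring atom and bears a hydrogen and B3, while C4 bears a hydrogen and no boron. C4-C1 and C7-C9 rise to double bonds, and C5-C7 and C9-C1 drop to single bonds. Electronic energies in the gas phase, barriers from the reactant at its lowest located minimum; both levels on geometries from B3LYP-D3(BJ)/def2-SVP. Between B3LYP/def2-SVP and B3LYP-D3(BJ)/def2-SVP this step's barrier moves by -0.4 kcal/mol: from 14.8 kcal/mol to 14.4 kcal/mol. Of its class 61 steps are computed alike: for them that move has a median of 0.0 kcal/mol, and eight of ten lie between -0.9 kcal/mol and +0.8 kcal/mol: this step lies inside that span. In the median the class hardly moves, by 0.0 kcal/mol: what matters is the allowance; what carries over to a next step computed alike is the barrier at B3LYP/def2-SVP plus the class's median, with an allowance of 0.9 kcal/mol, as an estimate of the barrier at B3LYP-D3(BJ)/def2-SVP: of the steps counted, eight of ten or more bear that out. Taken as it is, this step's barrier at B3LYP/def2-SVP misses the one at B3LYP-D3(BJ)/def2-SVP by 0.4 kcal/mol; the class's median added gives a sum of 14.8 kcal/mol, 0.4 kcal/mol away: within the allowance. This step is not among the 61 steps counted.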